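Study note on a ring closure. Reading `C/[N:8]=[CH:6]/[CH:1]=[C:2]=N>>[H]/N=[C:2]1/[N:8](C)[CH:6]=[CH:1]1` from the left: a methyl group sits on N8, C6 and C1 carry one hydrogen each, and C2 carries no hydrogen, only its double bonds to C1 and to a terminal nitrogen that bears one hydrogen. The steps of its class are taken from two public data sets and computed anew: those in which the same pattern of bonds between the same elements forms, breaks and changes in order.

The reactant is one open chain of six heavy atoms, methyl carbon included. From the methyl end it reads as an imine at N8 and C6, then a single bond C6-C1, then the two adjacent double bonds at C2, which make that end a ketenimine. There is one molecule on each side of the arrow, the two have the same atoms, and neither structure is drawn with a formal charge. The four atoms that matter are N8, C6, C1 and C2; the methyl group and the terminal nitrogen are substituents on this stretch.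

Now the bonds. N8-C2 forms, and it is the one bond that forms; none breaks. C1-C2 drops to a single bond. C6-N8 drops to a single bond. C6-C1 rises to a double bond. Every hydrogen stays on the atom that bears it in the reactant. At the saddle point the reacting atoms form a ring of four atoms.

The product, `[H]/N=[C:2]1\[CH:1]=[CH:6][N:8]1C`, has what the chain lacks: a ring of four atoms, closed by N8-C2. N8 is now a ring nitrogen with the methyl group and no double bond, and the double bond from C2 to the terminal nitrogen stands outside the ring.

The geometries come from B3LYP-D3(BJ)/def2-SVP; the barriers, electronic energies in the gas phase, count from the minimum at the reactant end of the path. The barrier of this step: 30.3 kcal/mol at B3LYP/def2-SVP; 29.8 kcal/mol at B3LYP-D3(BJ)/def2-SVP; the move, -0.5 kcal/mol. That move has a median of -0.1 kcal/mol in its class (261 steps computed alike) and runs from -0.7 kcal/mol to +0.4 kcal/mol in eight of ten: this step lies inside that span. The class's median move, -0.1 kcal/mol, is small: what counts on a next step of this class computed alike is the allowance: the barrier at B3LYP/def2-SVP with the median added came within 0.6 kcal/mol of the barrier at B3LYP-D3(BJ)/def2-SVP in eight of ten or more of these steps. For this step the sum is 30.2 kcal/mol and the barrier at B3LYP-D3(BJ)/def2-SVP 29.8 kcal/mol: 0.4 kcal/mol apart, within the allowance; with nothing added the two barriers lie 0.5 kcal/mol apart; this step is itself among the 261 steps counted.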